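`[H]/N=[C:4](\C/[C:9](N)=[N:2]/[H])[CH:3]=O`

The bonds to be made and broken here lie among four labelled atoms, C3, C4, C9 and N2, in `[H]/N=[C:4](\C/[C:9](N)=[N:2]/[H])[CH:3]=O>>[H]/N=[C:4]1\C[C:9]1(N)[NH:2][CH:3]=O`. A class here gathers steps in which the same bonds change; in this step a carbon-carbon bond forms, a carbon-nitrogen bond forms, a carbon-carbon bond breaks and a carbon-nitrogen double bond becomes a single bond; its fellow members are steps that start from one molecule, from a public data set, recomputed here. Membership goes by the changing bonds and by which of them share an atom, not by what else the molecule bears; the largest member has 10 non-hydrogen atoms.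

C9-C4 forms and N2-C3 forms, while C4-C3 breaks and C9-N2 drops to a single bond. The reactant is a neutral open chain in which one methylene carbon joins C4 to C9. C4 is an imine carbon: it has a double bond to a nitrogen carrying one hydrogen, and its other neighbour is C3, the carbon of an aldehyde group. C9 is the carbon of an amidine: it bears an amino group and a double bond to N2, and N2 carries one hydrogen. In the reactant C4 and C9 share the methylene carbon as a neighbour and have no bond between them. The formyl group changes its home from C4 to N2. The product, an isomer of the reactant, has a new three-membered carbon ring made of C4, C9 and the methylene carbon. C4 is now a ring carbon with its imine nitrogen outside the ring, C9 is a ring carbon bearing both the amino group and N2, and N2 is the nitrogen of a formamide.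

Counted from the minimum at the reactant end of the path: electronic energies, gas phase, geometries from B3LYP-D3(BJ)/def2-SVP throughout. This step's barrier reads 72.0 kcal/mol at M06-2X/def2-TZVP and 72.9 kcal/mol at ωB97M-V/def2-TZVP, a move by +0.9 kcal/mol. The class's own record, 101 steps computed alike: a median move of +0.7 kcal/mol, eight of ten from -1.2 kcal/mol to +2.2 kcal/mol: this step lies inside that span. The class moves by +0.7 kcal/mol in the median, by less than its allowance; on a single step the median may help or not; what carries over to a next step computed alike is the barrier at M06-2X/def2-TZVP plus the class's median, with an allowance of 1.9 kcal/mol, as an estimate of the barrier at ωB97M-V/def2-TZVP: of the steps counted, eight of ten or more bear that out. This step's own barriers, 72.0 kcal/mol at M06-2X/def2-TZVP and 72.9 kcal/mol at ωB97M-V/def2-TZVP, differ by 0.9 kcal/mol; with the median added the sum reads 72.7 kcal/mol and misses by 0.2 kcal/mol: within the allowance. This step belongs to the 101 steps counted.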